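Take the drawing and read off the groups at the reacting atoms: `FC(F)(F)[C:6]#[N+:8][O-:3].O=C1C=CC(=O)[CH:4]=[C:1]1F>>O=C1C=CC(=O)[C@H:4]2[O:3][N:8]=[C:6](C(F)(F)F)[C@@:1]12F`. As drawn, from left to right, this step is a 1,3-dipolar cycloaddition of a nitrile oxide to an alkene.

What sits on C6 in the molecule on the left? You find a trifluoromethyl group there, and C6 is triple-bonded to N8. N8 carries a formal positive charge, and O3, bonded to N8, carries a formal negative charge. That molecule is the nitrile oxide of the step.

And its partner? You are looking at a fluorinated benzoquinone: a six-membered carbon ring with two ketone groups opposite each other and two ring double bonds. The double bond that reacts is C1-C4. C1 bears the fluorine, C4 bears a hydrogen, and each of these two atoms is also bonded to a ketone carbon.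

Which bonds are new on the product side? C6-C1 forms, joining the carbon of the nitrile oxide to the fluorine-bearing ring carbon. O3-C4 forms as well, joining the oxygen to the ring carbon with the hydrogen.

Which bonds are gone? No bond is drawn as broken. C1-C4 drops to a single bond, and C6-N8, triple on the left, drops to a double bond.

What molecule do you have on the right? It has a five-membered ring of O3, N8, C6, C1 and C4, fused along C1-C4 to the six-membered ring. The formal charges on N8 and O3 are gone. C1 and C4 are both stereocentres in the product, C1 with its fluorine and C4 with its hydrogen.

Reaction energies are differences between the separate, relaxed molecules of the two sides; the two levels differ in how the energy is computed, not in the structures: the geometries are those of B3LYP-D3(BJ)/def2-SVP; all energies are electronic energies in the gas phase. For this step the calculation gives a reaction energy of -37.2 kcal/mol at M06-2X/def2-TZVP and of -41.6 kcal/mol at ωB97M-V/def2-TZVP: the reaction energy shifts by -4.4 kcal/mol. In this class, with 1,539 steps counted, shifts run from -5.1 kcal/mol to -3.3 kcal/mol in eight cases of ten, with a median of -4.3 kcal/mol; this step, one of those counted, lies inside that span. As to a further step of the class, the class's rule gives that step's reaction energy at ωB97M-V/def2-TZVP as the one at M06-2X/def2-TZVP less 4.3 kcal/mol, with a margin of 1.0 kcal/mol, as far as that span reaches from the median; what the margin covers is the shift's spread among the counted steps, not the error of either level. Worked on this step, -37.2 kcal/mol less 4.3 kcal/mol makes -41.5 kcal/mol; the calculation at ωB97M-V/def2-TZVP has -41.6 kcal/mol, 0.1 kcal/mol away, inside the margin.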